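`CC(=O)OCC[C@@:7]1([Cl:4])[N:2]=[N:5]1`

Two bonds have to break, C7-N2 and C7-N5, in `CC(=O)OCC[C@@:7]1([Cl:4])[N:2]=[N:5]1>>CC(=O)OCC[C:7][Cl:4].[N:2]#[N:5]`. As drawn, from left to right, this step is a loss of dinitrogen from a diazirine to a carbene. The starting molecule holds a three-membered ring of C7, N2 and N5, with a double bond between the two nitrogens. C7 is the one carbon in that ring, and it carries four bonds: one each to N2 and N5, one to the chlorine Cl4, and one to a chain of two methylene groups. That chain ends at the oxygen of an acetate ester. Neither nitrogen carries a hydrogen or any other group. No new bond between atoms has to be made to reach either product. Both nitrogens come away as one molecule, dinitrogen, with N2-N5 drawn as a triple bond. In the other product, C7 is a carbon with two bonds, one to Cl4 and one to the chain, and it bears no hydrogen. Every atom on both sides is drawn uncharged, with one molecule on the left and two on the right. Barriers are heights above the reactant at its lowest located minimum; the structures are the gas-phase ones throughout, and a solvent model is laid on them in single-point calculations; one level serves throughout, B3LYP-D3(BJ)/def2-SVP, and the energies are electronic. For this step a barrier of 35.2 kcal/mol in a conductor-like polarizable continuum model of acetonitrile stands beside one of 36.1 kcal/mol in the SMD (solvation model based on density) continuum model of acetonitrile, and the shift is +0.9 kcal/mol. With 105 steps of this class counted, eight of ten shifts lie from +0.1 kcal/mol to +1.0 kcal/mol, around a median of +0.6 kcal/mol; this step belongs to those counted and lies within that span. For a further step that belongs to this class, its barrier in the conductor-like model of acetonitrile plus 0.6 kcal/mol stands for the one in the SMD model of acetonitrile, in most cases within 0.5 kcal/mol, the span's greatest distance from the median; the margin is on the shift alone, not on how true either model is; with 0.5 kcal/mol of margin on 0.6 kcal/mol, eight cases of ten share the sign of the shift, while its size runs from +0.1 kcal/mol to +1.0 kcal/mol. Taking this step as the case, 35.2 kcal/mol plus 0.6 kcal/mol is 35.8 kcal/mol; the barrier computed in the SMD model of acetonitrile is 36.1 kcal/mol; the two lie 0.3 kcal/mol apart, inside the margin; the barrier in the conductor-like model of acetonitrile, left as it is, lies 0.9 kcal/mol from the value computed in the SMD model of acetonitrile.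

How often such an estimate holds was counted on some computed cases of the class; for further cases it may hold less often.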